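`C[N-:8][N+:5]#[C:4]c1ccc(F)cc1.C[N:9]=[CH2:6]`

Start with the ring of five reacting atoms, the place where all the bonds change: C4, N5, N8, C6 and N9. Find those labels in the reaction as drawn: `C[N-:8][N+:5]#[C:4]c1ccc(F)cc1.C[N:9]=[CH2:6]>>C[N:8]1[N:5]=[C:4](c2ccc(F)cc2)[N:9](C)[CH2:6]1`. As drawn, from left to right, this step is a 1,3-dipolar cycloaddition of a nitrile imine to an imine.

Take the nitrile imine. N8 carries a methyl group and a formal negative charge, N5 carries a formal positive charge, and N5 is joined to C4 by a triple bond. C4 bears the fluorophenyl ring. Now take the imine, where N9 carries a methyl group and is joined by a double bond to C6, a methylene end. So three ring atoms, C4, N5 and N8, come from the nitrile imine, and two, N9 and C6, come from the imine.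

Walk round the ring on the right with me: N8 is bonded to N5, N5 to C4, C4 to N9, N9 to C6, and C6 back to N8. Two bonds form, C4-N9 and N8-C6, and they close the ring. C4-N5 is drawn triple on the left and double on the right. N9-C6 drops to a single bond. The methyl groups stay on N8 and N9, the fluorophenyl ring stays on C4, and the ring on the right is drawn with no formal charges.

All of that you can read from the drawing. For the path you need the calculation. The level is B3LYP-D3(BJ)/def2-SVP in the gas phase and the energies are given in electronic energy, unless something else is named; a barrier is counted from the complex of the two partners. By bond order is meant the Wiberg bond order in the IAO basis.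

Keep your eyes on C4 and N9, and on N8 and C6. 2% into the stretch of the path in which the bonds change, the electronic energy at B3LYP-D3(BJ)/def2-SVP in the gas phase stands at 5.2 kcal/mol above the complex of the two partners; C4-N9 is 2.60 Å long (bond order 0.05), N8-C6 is 2.70 Å long (0.06).

Where does the transition state lie? The transition state lies at 33% of the stretch of the path in which the bonds change.

How high does it stand? The calculation gives a barrier in electronic energy above the complex of the two partners at B3LYP-D3(BJ)/def2-SVP in the gas phase that comes to 9.0 kcal/mol. Right beside it stands a barrier in electronic energy above the complex of the two partners at ωB97M-V/def2-TZVP//B3LYP-D3(BJ)/def2-SVP in the gas phase that comes to 10.3 kcal/mol.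

And how far have the bond changes come at that saddle point? Judged by how far the bond changes have come at the transition state, 21% on average (under 40% early, over 60% late), the transition state is early; the per cent of the stretch says where it lies on the way, which is another measure.

Then look again at C4-N9 and N8-C6. 75% into the stretch of the path in which the bonds change, the electronic energy at B3LYP-D3(BJ)/def2-SVP in the gas phase stands at 17.0 kcal/mol below the complex of the two partners; C4-N9 is 1.54 Å long (bond order 0.90), N8-C6 is 1.96 Å long (0.63).

At 75% of that stretch the path is not yet at its end: the energy there lies 35.5 kcal/mol above the minimum at the product end of the path. The step comes out with a -52.5 kcal/mol reaction energy in electronic energy between the minima at the two ends of the path at B3LYP-D3(BJ)/def2-SVP in the gas phase.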